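Two groups stand next to the reacting atoms of `CCc1ccc([C:6]2=[CH:8][C:5](=[O:2])[C:3](=[O:4])[N:7]2C)cc1>>CCc1ccc(/[C:6]([CH:8]=[C:5]=[O:2])=[N:7]\C)cc1.[C-:3]#[O+:4]`: a para-ethylphenyl group on C6 and a methyl group on N7. The step drawn here, read from left to right, is a loss of carbon monoxide from a pyrrole-2,3-dione to an imidoylketene. The reactant `CCc1ccc([C:6]2=[CH:8][C:5](=[O:2])[C:3](=[O:4])[N:7]2C)cc1` is a ring of five atoms, running N7, C3, C5, C8, C6 and closed by the bond from C6 to N7. C3 and C5 are neighbouring carbonyl carbons. C3 bears O4 and is bonded to the ring nitrogen N7, as the carbon of an amide carbonyl group. C5 bears O2 and is bonded to C8, as the carbon of a ketone carbonyl group. C8 carries one hydrogen and is joined to C6 by a carbon-carbon double bond. Two bonds break, N7-C3 and C3-C5, both at C3. The ring opens at these two bonds, and C3 leaves with O4 as `[C-:3]#[O+:4]`, which is drawn with a triple bond between the two atoms, a formal negative charge on C3 and a formal positive charge on O4. The open chain that remains is `CCc1ccc(/[C:6]([CH:8]=[C:5]=[O:2])=[N:7]\C)cc1`. In it, N7-C6 rises to a double bond, giving an imine unit, and C8-C6 drops to a single bond. C5-C8 rises to a double bond. C5 then stands between two double bonds, one to C8 and one to O2, as the central carbon of a ketene unit.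

The barriers told here are electronic energies, all at B3LYP-D3(BJ)/def2-SVP; as its zero a barrier has the reactant at its lowest located minimum; nothing was optimised in a solvent model: the gas-phase geometries are kept, and the energy in such a model is computed on them as they are. For this step the calculation gives a barrier of 45.7 kcal/mol in the gas phase and of 51.1 kcal/mol in a conductor-like polarizable continuum model of acetonitrile; the shift with the change of medium is +5.4 kcal/mol. Among the steps counted for the class, 245 in all, the shift of the barrier has +5.1 kcal/mol as its median and +4.0 kcal/mol to +6.0 kcal/mol as the span of eight in ten; this step belongs to those counted and lies within that span. Turning to a further step of this class, its barrier in the gas phase plus 5.1 kcal/mol stands for the one in the conductor-like model of acetonitrile, the margin being 1.1 kcal/mol, the span's greatest distance from the median; the margin speaks of the shift alone and leaves open whether the continuum model is right. On the present step 45.7 kcal/mol plus 5.1 kcal/mol comes out at 50.8 kcal/mol; the calculation in the conductor-like model of acetonitrile gives 51.1 kcal/mol; the gap, 0.3 kcal/mol, lies inside the margin; with nothing added the gap would be 5.4 kcal/mol.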